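`FC(F)(F)c1ccc([N:6]=[N+:9]=[N-:5])cc1.C/[CH:8]=[CH:3]/[N+](=O)[O-]>>C[C@H:8]1[N:5]=[N:9][N:6](c2ccc(C(F)(F)F)cc2)[C@@H:3]1[N+](=O)[O-]`

`C[Si](C)(C)[N:6]=[N+:9]=[N-:5].C/[CH:8]=[CH:3]/[N+](=O)[O-]>>C[Si](C)(C)[N:6]1[N:9]=[N:5][C@H:8](C)[C@H:3]1[N+](=O)[O-]`

The pair shown is made of two reactions of a single class: from left to right as drawn, a 1,3-dipolar cycloaddition of an azide to an alkene each time.

Same in the 4-(trifluoromethyl)phenyl member and the trimethylsilyl member: the alkene on the left-hand side, with a nitro group on C3 and a methyl group on C8. Beside it on that side stands the azide, an open chain of three nitrogens, with N6 at the substituted end, N9 in the middle and N5 at the bare end. The right-hand side of each member is a single molecule with a ring of five atoms, running N6, N9, N5, C8, C3 and back to N6. Two bonds are new there: N6-C3 forms and N5-C8 forms. Every pair of atoms bonded on the left-hand side stays bonded on the right-hand side. C3-C8 drops to a single bond, and N6-N9 drops to a single bond. The formal plus charge on N9 and the formal minus charge on N5 are gone on the right-hand side.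

The changed group is the one on N6: a 4-(trifluoromethyl)phenyl group, bound through a ring carbon, in the 4-(trifluoromethyl)phenyl member, and a trimethylsilyl group, bound through silicon, in the trimethylsilyl member. N6 is one of the atoms whose bonds change, so on the left-hand side the group sits directly on such an atom. On the right-hand side it sits on that same atom, now a ring nitrogen bonded to C3 and N9. In the 4-(trifluoromethyl)phenyl group, the trifluoromethyl carbon stands para to the ring carbon bonded to N6.

Reaction energies are ranked with their signs, the more negative being the lower, and not ranked at 1.0 kcal/mol or less apart; a reaction energy is, for both members, the difference between the separate, relaxed molecules of the two sides, left-hand side subtracted from right-hand side; at neither level is a structure relaxed again: reactants and products stand as optimised at B3LYP-D3(BJ)/def2-SVP; the four reaction energies are electronic energies, computed for the gas phase. The 4-(trifluoromethyl)phenyl member has a reaction energy of -27.7 kcal/mol at B3LYP-D3(BJ)/def2-SVP, the trimethylsilyl member one of -25.4 kcal/mol; the difference comes to 2.3 kcal/mol, and the lower value belongs to the 4-(trifluoromethyl)phenyl member. The 4-(trifluoromethyl)phenyl member's reaction energy at ωB97M-V/def2-TZVP amounts to -31.2 kcal/mol, the trimethylsilyl member's to -28.2 kcal/mol: a difference of 3.0 kcal/mol, and the 4-(trifluoromethyl)phenyl member lies lower. The trimethylsilyl member's reaction energy less the 4-(trifluoromethyl)phenyl member's equals the energy of an exchange on paper, in which the trimethylsilyl member's reaction runs forwards and the 4-(trifluoromethyl)phenyl member's backwards. Putting ωB97M-V/def2-TZVP in place of B3LYP-D3(BJ)/def2-SVP shifts the 4-(trifluoromethyl)phenyl member's reaction energy by -3.5 kcal/mol and the trimethylsilyl member's by -2.8 kcal/mol; that takes the difference from +2.3 kcal/mol to +3.0 kcal/mol: a change of 0.7 kcal/mol. For 490 pairs from 505 reactions of the class, the median shift of a reaction energy is 2.9 kcal/mol in size, the median change of a difference 0.4 kcal/mol; eight in ten differences change by 0.9 kcal/mol or less; 350 pairs can be ranked at B3LYP-D3(BJ)/def2-SVP, and at ωB97M-V/def2-TZVP the ranking is unchanged in 297, reversed in 3 and lost, as too close, in 50; this pair was itself counted. For a pair of the class that was not counted, the difference at ωB97M-V/def2-TZVP can be put equal to the one at B3LYP-D3(BJ)/def2-SVP, a rule that is off by 0.9 kcal/mol or less eight times out of ten; the ranking is kept in 297 of 350 ranked pairs; the 0.4 kcal/mol of a difference compares with 2.9 kcal/mol for a reaction energy on its own: at least double; whether either level is right in itself, these counts do not say. For this pair the rule is off by 0.7 kcal/mol, a miss within the 0.9 kcal/mol that covers eight pairs in ten; at B3LYP-D3(BJ)/def2-SVP as at ωB97M-V/def2-TZVP, the lower reaction energy belongs to the 4-(trifluoromethyl)phenyl member.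

How often such an estimate holds was counted on some computed cases of the class; for further cases it may hold less often.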